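`COC(=O)C[C@@H:6](C)[c:1]1[n:9][o:8][c:5](=O)[o:3]1`

Bonds to make and break: C6-N9 forms, while C6-C1, N9-O8 and C5-O3 break, and C1-O3 and O8-C5 each rise to a double bond. Labels for later, all on one line: `COC(=O)C[C@@H:6](C)[c:1]1[n:9][o:8][c:5](=O)[o:3]1>>COC(=O)C[C@@H:6](C)[N:9]=[C:1]=[O:3].O=[C:5]=[O:8]`.

The starting material is `COC(=O)C[C@@H](C)c1noc(=O)o1`, a single molecule built from a five-membered heterocycle and one open side chain. The ring holds two carbons, two oxygens and one nitrogen, and one ring carbon also carries a carbonyl oxygen outside the ring.

Going round it by label: C1 is bonded to the side chain, to N9 and to O3. N9 is bonded to O8, and O8 to C5. C5 is bonded to O3 and carries the carbonyl oxygen, so the carbonyl carbon of the ring is C5. O8 and O3 are therefore the two ring oxygens on C5, and N9 is the ring nitrogen.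

Now the side chain. C6 is the carbon attached to the ring at C1, and it bears one hydrogen, a methyl group and a methylene group, which runs on to a methyl ester. Four different groups stand on C6, so it is a stereocentre. The drawing of the product keeps the same arrangement there, with N9 in the position that C1 has in the reactant.

Two molecules come out. One is the isocyanate `COC(=O)C[C@@H:6](C)[N:9]=[C:1]=[O:3]`, in which C6 carries N9, and C1 is the central carbon between N9 and O3. The hydrogen, the methyl group and the ester arm all stay on C6, and the ester is drawn unchanged. The other is carbon dioxide, `O=[C:5]=[O:8]`, with C5 as its carbon, and O8 and the old carbonyl oxygen as its two oxygens. Bookkeeping check: the six heavy atoms of the ring and its carbonyl split three and three between the two products.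

For this reaction's class there is a card, counted over 32 reactions that we computed ourselves; as drawn, each is a loss of carbon dioxide from a dioxazolone to an isocyanate (the Lossen type), and each has a path that joins its two ends; all of them start from a 1,4,2-dioxazol-5-one whose group at position 3 is bound through a saturated carbon or is a 2-bromophenyl, 2-furyl, oxazol-2-yl or pyridin-3-yl group, and have 7 to 13 non-hydrogen atoms in all; this reaction, of which the same holds, is not among them. A barrier counts from the minimum at the reactant end of the path; all energies are electronic, at ωB97M-V/def2-TZVP//B3LYP-D3(BJ)/def2-SVP in the gas phase. The card's median barrier, 42.3 kcal/mol, serves as the estimate for this reaction; eight of ten of the card's barriers lie between 41.5 kcal/mol and 43.8 kcal/mol. How far such an estimate carries, the members show: left out in turn and given the median of the others, they are missed by 1.2 kcal/mol on the mean; for 88% of them the estimate lies within two kcal/mol. Computed for this reaction itself, the barrier is 41.5 kcal/mol. Against the card's middle eight tenths this barrier lies at the span's lower edge. The estimate missed by 0.8 kcal/mol, too high; that is about as large as the card's mean error of 1.2 kcal/mol. At the saddle point, for C6-N9 the card's middle eight tenths run from 2.16 Å to 2.29 Å; the median of all, 2.21 Å, is the estimate; the calculated length, 2.22 Å, lies 0.01 Å from it; for C6-C1 the card's middle eight tenths run from 1.53 Å to 1.62 Å; the median of all, 1.57 Å, is the estimate; the calculated length, 1.58 Å, lies 0.01 Å from it; for N9-O8 the card's middle eight tenths run from 1.92 Å to 1.96 Å; the median of all, 1.93 Å, is the estimate; the calculated length, 1.93 Å, lies 0.00 Å from it; for C5-O3 the card's middle eight tenths run from 2.15 Å to 2.25 Å; the median of all, 2.19 Å, is the estimate; the calculated length, 2.17 Å, lies 0.02 Å from it. Judged by how far the bond changes have come, the transition state is central.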